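What happens, bond by bond, when this sulfine meets this alkyne?

Good question, and the patient way to answer it is to read the structures slowly. Let us begin at the reactant end of the path, with the reaction as drawn: `COc1ccc(/[C:2](C)=[S+:1]/[O-:3])cc1.FC(F)(F)[C:9]#[CH:4]>>COc1ccc([C@:2]2(C)[S:1][O:3][C:9](C(F)(F)F)=[CH:4]2)cc1`.

Take the left-hand side. The sulfine has its carbon C2 double-bonded to S1, and S1 carries O3. S1 holds a formal positive charge and O3 a formal negative one. C2 also bears a methyl group and a benzene ring with a methoxy group at the far position. So the reacting part of this molecule is a chain of three atoms, with carbon at one end and oxygen at the other. Its partner has a triple bond between C4 and C9. C4 bears a hydrogen, and C9 bears the trifluoromethyl group.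

Now the right-hand side. C2 is joined to C4, O3 is joined to C9, and S1 still sits between C2 and O3, so a ring of five atoms closes: C2, S1, O3, C9, C4. The formal charges are gone from the drawing. The drawing also settles which end goes where: the oxygen ends up on the carbon with the trifluoromethyl group, and C2 on the carbon with the hydrogen. C2 now carries four different groups. Two bonds form, C2-C4 and O3-C9. C2-S1 drops to a single bond, and the triple bond C4-C9 drops to a double bond.

The step drawn here, read from left to right, is a 1,3-dipolar cycloaddition of a sulfine (a thiocarbonyl oxide) to an alkyne.

That leaves three things that the drawing cannot tell us. How high is the barrier? Where along the path does the transition state lie? And do the two new bonds change together, or one after the other?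

To follow the path we need two conventions. Barriers are counted from the complex of the two partners; unless something else is named they are given in electronic energy, in the gas phase, at B3LYP-D3(BJ)/def2-SVP. The bond orders are of Wiberg's kind, in the IAO basis.

Keep your eye on two pairs of atoms, C2 with C4 and O3 with C9, and on the distance and bond order of each pair. At 26% of the stretch of the path in which the bonds change the electronic energy at B3LYP-D3(BJ)/def2-SVP in the gas phase is 13.9 kcal/mol above the complex of the two partners, with C2-C4 at 2.41 Å (bond order 0.17), O3-C9 at 2.21 Å (0.18).

Next, look for the top of the climb. The transition state lies at 39% of the stretch of the path in which the bonds change, and judged by how far the bond changes have come, the transition state is early. The climb to that saddle point comes out as a barrier of 15.8 kcal/mol in electronic energy above the complex of the two partners at B3LYP-D3(BJ)/def2-SVP in the gas phase. Right beside it stands a barrier of 22.3 kcal/mol in electronic energy above the complex of the two partners at ωB97M-V/def2-TZVP//B3LYP-D3(BJ)/def2-SVP in the gas phase.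

Now for your bonds, and the third question. Along the path the bonds change in one stage. C2-C4 is half changed at 52% of the stretch of the path in which the bonds change, and O3-C9 is half changed at 55% of that stretch.

Past the top of the climb, return to the same two pairs of atoms and read their distances and bond orders once more, along with the energy. At 73% of the stretch of the path in which the bonds change the electronic energy at B3LYP-D3(BJ)/def2-SVP in the gas phase is 6.5 kcal/mol below the complex of the two partners, with C2-C4 at 1.91 Å (bond order 0.77), O3-C9 at 1.67 Å (0.80).

At 73% of that stretch the path is not yet at its end: the energy there lies 47.5 kcal/mol above the minimum at the product end of the path. The calculation gives a -54.0 kcal/mol reaction energy in electronic energy between the minima at the two ends of the path at B3LYP-D3(BJ)/def2-SVP in the gas phase. Oxidised sulfur needs a larger basis than def2-SVP. On the same geometries the more reliable ωB97M-V/def2-TZVP gives this step a reaction energy of -47.7 kcal/mol.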